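How high is the barrier for this step, and what does its transition state look like: `O=C(CCc1ccc(cc1)O)C[C@:2]([O:6][C:4](C)=[O:7])(c1ccccc1)[CH3:1]>>C[C:4](=[O:6])[OH:7].C(=O)(C[C:2](=[CH2:1])c1ccccc1)CCc1ccc(cc1)O`?

The forecaster pictured a single concerted cycle in which O7 takes H1 from C1 as O6-C2 breaks. Read left to right, the step is a loss of acetic acid from an acetate. Let us read the drawing with care. In the reactant, C2 carries the oxygen O6, the methyl carbon C1, a phenyl ring and a methylene group that leads on to the ketone. In the products, O7 bears the former H1 and C2-C1 has risen to a double bond. On the acetate side, C4-O7 drops to a single bond, and C4-O6 rises to a double bond.

Now follow the reasoning of somebody who had only these structures. The forecaster reasoned that O6-C2 would stretch ahead of the proton transfer. C2 should then take on carbocation character, and the acetate unit should carry growing negative charge. The forecaster judged a tertiary and benzylic C2 about the best case for that polarised pattern. The phenyl ring should stabilise the positive charge, and the alkyl groups should add to that. The new alkene should also help somewhat through conjugation with the ring. The ketone-bearing methylene should cost a little by its inductive pull. The free energy correction was thought to be small and slightly favourable. The forecaster concluded that benzylic help should bring the barrier below that of a plain tertiary alkyl acetate.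

Then there is the hydrogen. The forecaster reasoned that so much carbocation character would make the acetate oxygen a strong base and acidify the methyl hydrogens. It expected the proton transfer to be well under way at the saddle point but unfinished. The stabilised cation should make the saddle point somewhat early in that transfer, with H1 closer to C1 than to O7.

Now let us turn to the calculation. The zero is the minimum at the start of the path, with gas-phase free energy (298 K and 1 atm, Grimme's treatment of low modes). OrbMol v2 (a neural network potential) provided the energies and coordinates. The potential mimics ωB97M-V with def2-TZVPD. A small network trained on related steps at the potential's target DFT level corrected the electronic energies.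

How high is the climb? The computation returns a 40.6 kcal/mol barrier. The blind forecast of 35.0 kcal/mol for the barrier was 5.6 kcal/mol too low. The step as a whole carries a reaction energy of 5.9 kcal/mol from one end of the path to the other, where the products remain together as one complex. The barrier belongs to a single starting conformer.

Next, look at the carbon-oxygen bond that breaks. The reactant has O6-C2 of length 1.45 Å at the start of the path, and the computed saddle point shows O6-C2 at 2.11 Å at the transition state. Wiberg bond orders stem from GFN2-xTB. In that same structure we find an O6-C2 bond order of 0.25 in the transition state and a C2-C1 bond order of 1.33. Around the acetate carbon C4 stand a C4-O7 bond order of 1.42 and a C4-O6 bond order of 1.48.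

What about H1, which C1 gives up and O7 receives? Its two bonds carry a C1-H1 bond order of 0.52 and an O7-H1 bond order of 0.30. On the carbon side, the reactant has C1-H1 at 1.09 Å at the reactant end of the path, and the saddle point shows C1-H1 of length 1.27 Å at the saddle point. The forecast of 1.25 Å for C1-H1 came out 0.02 Å too short. On the oxygen side, the product has O7-H1 of length 0.97 Å at the product end of the path, and the saddle point shows O7-H1 at 1.36 Å in the transition structure. The guess of 1.38 Å for O7-H1 turned out 0.02 Å too long. Thermal terms were taken from the potential without the correction.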